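`CCC[N+:9](=[CH2:5])[B-:7](F)(F)[CH2:3]/[CH:2]=[CH:8]/C`

The ring I watch has six atoms: C5, N9, B7, C3, C2 and C8. The step as drawn is `CCC[N+:9](=[CH2:5])[B-:7](F)(F)[CH2:3]/[CH:2]=[CH:8]/C>>CCC[N:9]([CH2:5][C@H:8](C)[CH:2]=[CH2:3])[B:7](F)F`. As drawn, from left to right, this step is a transfer of the allyl group from boron to the imine carbon within the adduct of an allylborane with an imine, over a ring of six, giving an aminoborane.

I read the left side atom by atom. N9 carries a positive formal charge, a propyl group and a double bond to C5. B7 carries a negative formal charge, two fluorines and C3. N9 and B7 are bonded. C3 is a methylene carbon on C2. C2 is double-bonded to C8, and C8 bears a methyl group.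

Now the right side. C8-C5 is a new bond. C3-B7 is lost. C2-C3 rises to a double bond. C8-C2 drops to a single bond. N9-C5 drops to a single bond as well.

So I have my questions. How long are the two changing bonds at the saddle point? How far has each come? Does the path stop at an intermediate?

I begin with lengths. The left side has a C3-B7 distance of 1.64 Å at the reactant end of the path. The optimised saddle point, with a single imaginary frequency of 395i cm-1, has 2.06 Å for C8-C5 and 1.83 Å for C3-B7 at the transition state. The ring there is a chair. Once closed, the new bond has a C8-C5 distance of 1.55 Å at the product end of the path.

Next, progress. I fix my terms: the charges are IAO charges and the bond orders are of Wiberg's kind, in the IAO basis, at B3LYP-D3(BJ)/def2-SVP. The saddle point has C8-C5 with a bond order of 0.45 at the transition state beside C3-B7 with a bond order of 0.57. C8-C5 has made 45% of its change in bond order. C3-B7 has made 32% of its change in bond order. On average the two forming and breaking bonds stand at 38% of their change in bond order, and the transition state is early.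

N9-B7 is drawn single on both sides. What does the calculation make of it? I find N9-B7 with a bond order of 0.87 at the transition state, next to N9-C5 with a bond order of 1.38.

Is there an intermediate? The path runs in one stage.

Now I ask how high the climb is. Here energies are given in free energy (low modes after Grimme, 1 M) at ωB97M-V/def2-TZVP//B3LYP-D3(BJ)/def2-SVP in the gas phase and a barrier is counted from the minimum at the reactant end of the path, unless something else is named. The calculation gives a barrier of 9.8 kcal/mol in free energy (low modes after Grimme, 1 M) above the minimum at the reactant end of the path at ωB97M-V/def2-TZVP//B3LYP-D3(BJ)/def2-SVP in the gas phase.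

Where does the step end? It closes with a -21.5 kcal/mol reaction energy in free energy (low modes after Grimme, 1 M) between the minima at the two ends of the path at ωB97M-V/def2-TZVP//B3LYP-D3(BJ)/def2-SVP in the gas phase.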